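As drawn, the imine `[CH2:5]=[N:9]C` has an unsubstituted methylene carbon, C5, joined by a double bond to N9, and N9 bears one methyl group. The hydrazine `C[N:4]([CH3:2])N` has at its centre N4, which bears two methyl groups and an amino group; one of these methyl carbons is C2. The product `C[N:9]([CH3:2])[CH2:5][N:4](C)N` shows what has to happen. N4-C5 forms and C2-N9 forms, C2-N4 breaks, and C5-N9 drops to a single bond. The four reacting atoms C2, N4, C5 and N9 make a ring of four atoms at the transition state, across which the methyl group passes from one nitrogen to the other.

From the structures alone, the forecaster reasoned that the lone pair on N4 would attack C5 as the opening move. It reasoned that this attack should put positive charge on N4 and push electron density onto N9. Only then, in the forecaster's view, would the methyl group have cause to leave N4 for N9. Because the methyl shift was thought to depend on the addition, the forecaster expected a path in two stages through a single saddle point. The saddle point should belong to the methyl transfer, and the forecaster pictured C2 there midway between the two nitrogens, so that it judged the transition state to be central. The forecaster argued that a methyl carbon bridging two nitrogens in so small a ring could not adopt the back-side geometry of a simple substitution, and it expected the barrier to suffer accordingly.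

Two conventions are needed to follow the computed path. For the bonds, bond orders are Wiberg bond orders in the IAO basis and charges are IAO charges. For the energies, unless something else is named, an energy here is an electronic energy at B3LYP-D3(BJ)/def2-SVP in the gas phase, and a barrier is counted from the complex of the two partners.

The place to look on the way up is the pair of bonds at N4, the new one to C5 and the old one to the methyl carbon. 49% into the stretch of the path in which the bonds change, the electronic energy at B3LYP-D3(BJ)/def2-SVP in the gas phase stands at 55.1 kcal/mol above the complex of the two partners; N4-C5 is 1.58 Å long (bond order 0.74), C2-N9 is 2.41 Å long (0.08), C2-N4 is 1.72 Å long (0.82). As for the sequence of the two new bonds, the blind forecast that N4-C5 would change before C2-N9 along the path holds: along the path C2-N9 lags behind N4-C5. The old bond to the methyl group can be placed in the same sequence: along the path N4-C5 changes before C2-N4.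

Where does the top of the profile lie? In the calculation, the transition state lies at 69% of the stretch of the path in which the bonds change. The blind forecast that the transition state would be central does not hold: judged by how far the bond changes have come, the transition state is late. On the shape of the profile, the forecast that the path would run in two stages does not hold: along the path the bonds change in one stage.

Beyond the top, the atom to watch is C2 and its distances to the two nitrogens. 97% into the stretch of the path in which the bonds change, the electronic energy at B3LYP-D3(BJ)/def2-SVP in the gas phase stands at 41.1 kcal/mol above the complex of the two partners; N4-C5 is 1.43 Å long (bond order 1.00), C2-N9 is 1.84 Å long (0.87), C2-N4 is 2.29 Å long (0.07).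

There remains the height of the climb. The optimised path has a 69.2 kcal/mol barrier in electronic energy above the complex of the two partners at B3LYP-D3(BJ)/def2-SVP in the gas phase. A single-point evaluation on the same geometries yields a 73.3 kcal/mol barrier in electronic energy above the complex of the two partners at ωB97M-V/def2-TZVP//B3LYP-D3(BJ)/def2-SVP in the gas phase. Regarding the height, the blind forecast of 45.0 kcal/mol for the barrier in electronic energy above the complex of the two partners at B3LYP-D3(BJ)/def2-SVP in the gas phase lies 24.2 kcal/mol under the calculated value.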